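`CO[C:2](=[CH2:9])[O:1][CH2:7][C:5]#[C:3]C(C)(C)C`

Let us draw the ring in which the bonds change: at the saddle point the reacting atoms C9, C2, O1, C7, C5 and C3 form a ring of six atoms. The reaction on our board is `CO[C:2](=[CH2:9])[O:1][CH2:7][C:5]#[C:3]C(C)(C)C>>CO[C:2]([CH2:9][C:3](C(C)(C)C)=[C:5]=[CH2:7])=[O:1]`.

We read the left side atom by atom. C2 bears the methoxy group, is double-bonded to the methylene end C9 and is singly bonded to O1. O1 is joined to the methylene carbon C7, C7 to C5, and C5 is triple-bonded to C3, the carbon with the tert-butyl group. On the right, C9-C3 is a new bond and O1-C7 is lost. C2-O1 rises to a double bond and C9-C2 drops to a single bond. C7-C5 rises to a double bond, and C5-C3 drops to a double bond.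

As drawn, from left to right, this step is a propargyl Claisen-type [3,3]-sigmatropic rearrangement to an allene.

We have the saddle point and the minima on both sides as optimised at B3LYP-D3(BJ)/def2-SVP; every other level on our board is a single point on those geometries. So we ask: how high is the barrier at each level, and how far does each level stand from the geometry's own?

The setting, unless another is named: electronic energy, B3LYP-D3(BJ)/def2-SVP, the gas phase, with a barrier measured from the reactant at its lowest located minimum.

Our reference is a barrier that comes to 21.5 kcal/mol in electronic energy above the reactant at its lowest located minimum at B3LYP-D3(BJ)/def2-SVP in the gas phase. With the dispersion term left out, we reach a barrier that comes to 25.3 kcal/mol in electronic energy above the reactant at its lowest located minimum at B3LYP/def2-SVP//B3LYP-D3(BJ)/def2-SVP in the gas phase. Moving to the next basis set, we write down a barrier that comes to 22.6 kcal/mol in electronic energy above the reactant at its lowest located minimum at B3LYP/6-31G(d)//B3LYP-D3(BJ)/def2-SVP in the gas phase. Its partner with the dispersion term is a barrier that comes to 18.8 kcal/mol in electronic energy above the reactant at its lowest located minimum at B3LYP-D3(BJ)/6-31G(d)//B3LYP-D3(BJ)/def2-SVP in the gas phase. One more basis set brings a barrier that comes to 20.8 kcal/mol in electronic energy above the reactant at its lowest located minimum at B3LYP-D3(BJ)/def2-TZVP//B3LYP-D3(BJ)/def2-SVP in the gas phase. Last on the board comes a barrier that comes to 25.5 kcal/mol in electronic energy above the reactant at its lowest located minimum at M06-2X/6-31G(d)//B3LYP-D3(BJ)/def2-SVP in the gas phase.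

Now the other end of the path, in the same order. We start from a -38.5 kcal/mol reaction energy in electronic energy between the reactant and the product, each at its lowest located minimum at B3LYP-D3(BJ)/def2-SVP in the gas phase. Next stands a -35.1 kcal/mol reaction energy in electronic energy between the reactant and the product, each at its lowest located minimum at B3LYP/def2-SVP//B3LYP-D3(BJ)/def2-SVP in the gas phase. Then we note a -36.3 kcal/mol reaction energy in electronic energy between the reactant and the product, each at its lowest located minimum at B3LYP/6-31G(d)//B3LYP-D3(BJ)/def2-SVP in the gas phase. Beside it goes a -39.7 kcal/mol reaction energy in electronic energy between the reactant and the product, each at its lowest located minimum at B3LYP-D3(BJ)/6-31G(d)//B3LYP-D3(BJ)/def2-SVP in the gas phase. The calculation continues with a -37.2 kcal/mol reaction energy in electronic energy between the reactant and the product, each at its lowest located minimum at B3LYP-D3(BJ)/def2-TZVP//B3LYP-D3(BJ)/def2-SVP in the gas phase. The row closes with a -36.6 kcal/mol reaction energy in electronic energy between the reactant and the product, each at its lowest located minimum at M06-2X/6-31G(d)//B3LYP-D3(BJ)/def2-SVP in the gas phase.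

Back to the barrier, and to the distances from the geometry's own level. We take the dispersion term on its own: at B3LYP-D3(BJ)/def2-SVP, in electronic energy, the D3(BJ) dispersion term lowers the barrier, counted from the reactant at its lowest located minimum, by 3.8 kcal/mol. Then we turn to the next basis set: from B3LYP-D3(BJ)/def2-SVP to B3LYP/6-31G(d)//B3LYP-D3(BJ)/def2-SVP the barrier, counted from the reactant at its lowest located minimum, rises by 1.1 kcal/mol (this shift includes the effect of dropping the dispersion correction); both barriers are in electronic energy in the gas phase. With the dispersion term on that basis set, from B3LYP-D3(BJ)/def2-SVP to B3LYP-D3(BJ)/6-31G(d)//B3LYP-D3(BJ)/def2-SVP the barrier, counted from the reactant at its lowest located minimum, falls by 2.7 kcal/mol; both barriers are in electronic energy in the gas phase. For the remaining basis set, from B3LYP-D3(BJ)/def2-SVP to B3LYP-D3(BJ)/def2-TZVP//B3LYP-D3(BJ)/def2-SVP the barrier, counted from the reactant at its lowest located minimum, moves by 0.7 kcal/mol: the two values count as about the same; both barriers are in electronic energy in the gas phase. And for the last name on the board, from B3LYP-D3(BJ)/def2-SVP to M06-2X/6-31G(d)//B3LYP-D3(BJ)/def2-SVP the barrier, counted from the reactant at its lowest located minimum, rises by 4.0 kcal/mol; both barriers are in electronic energy in the gas phase.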